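Start with what hangs on the reacting atoms in `N#Cc1cccc([C:4]#[N+:6][O-:9])c1.C/[CH:5]=[CH:1]/C=O>>C[C@H:5]1[C:4](c2cccc(C#N)c2)=[N:6][O:9][C@@H:1]1C=O`. C4 carries a benzene ring, and that ring has a cyano group on it. C4 is joined to N6, which has a formal plus charge, and N6 to O9, which has a formal minus charge. On the other molecule, C5 carries a methyl group, C1 carries an aldehyde group, and C5-C1 is the double bond.

Now compare the two sides of the drawing. C4-C5 and O9-C1 are new bonds, and C5-C1 drops to a single bond. C4-N6 is drawn triple on the left and double on the right. The product has a five-membered ring made of C4, C5, C1, O9 and N6, with the methyl group on the ring carbon next to C4 and the aldehyde group on the ring carbon next to O9.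

As drawn, from left to right, this step is a 1,3-dipolar cycloaddition of a nitrile oxide to an alkene.

The saddle point and the minima on both sides were optimised at B3LYP-D3(BJ)/def2-SVP. At the saddle point the reacting atoms form a ring of five atoms, and the carbonyl group on C1 is s-cis: its oxygen is on the same side of its bond to C1 as the double bond C5-C1.

A chemist planning this reaction wants to ask two things. How high is the barrier, and how much energy separates the two sides? Unless something else is named, an energy here is an electronic energy at B3LYP-D3(BJ)/def2-SVP in the gas phase, and a barrier is counted from the separated molecules. For this step the calculation gives a 7.9 kcal/mol barrier at B3LYP-D3(BJ)/def2-SVP in the gas phase, in electronic energy, above the separated molecules. Between starting materials and product it puts a -38.5 kcal/mol reaction energy at B3LYP-D3(BJ)/def2-SVP in the gas phase, in electronic energy, between the separate, relaxed molecules of the two sides.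

What do other levels give for these two numbers? Each further level is a single point on the geometries already in hand.

Take ωB97X-D/6-311+G(d,p) next. The saddle point here comes out with a 13.8 kcal/mol barrier at ωB97X-D/6-311+G(d,p)//B3LYP-D3(BJ)/def2-SVP in the gas phase, in electronic energy, above the separated molecules, and the two sides are separated by a -42.9 kcal/mol reaction energy at ωB97X-D/6-311+G(d,p)//B3LYP-D3(BJ)/def2-SVP in the gas phase, in electronic energy, between the separate, relaxed molecules of the two sides. From B3LYP-D3(BJ)/def2-SVP to ωB97X-D/6-311+G(d,p)//B3LYP-D3(BJ)/def2-SVP the barrier, counted from the separated molecules, rises by 5.9 kcal/mol; both barriers are in electronic energy in the gas phase.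

That leaves ωB97X-D/def2-TZVP. Here the step has a 15.5 kcal/mol barrier at ωB97X-D/def2-TZVP//B3LYP-D3(BJ)/def2-SVP in the gas phase, in electronic energy, above the separated molecules, and its two sides stand apart by a -41.0 kcal/mol reaction energy at ωB97X-D/def2-TZVP//B3LYP-D3(BJ)/def2-SVP in the gas phase, in electronic energy, between the separate, relaxed molecules of the two sides. From B3LYP-D3(BJ)/def2-SVP to ωB97X-D/def2-TZVP//B3LYP-D3(BJ)/def2-SVP the barrier, counted from the separated molecules, rises by 7.6 kcal/mol; both barriers are in electronic energy in the gas phase.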